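I look at the two partners as drawn. `CC[N+:4](=[CH2:8])[O-:9]` carries an ethyl group on N4, and N4 bears the formal positive charge. O9 sits on N4 with the formal negative charge. C8 is a methylene end, doubly bonded to N4. `C[CH:1]=[CH2:2]` has a methyl group on C1, and C2 is a methylene end. C1 and C2 share the double bond.

The whole step as drawn is `CC[N+:4](=[CH2:8])[O-:9].C[CH:1]=[CH2:2]>>CC[N:4]1[CH2:8][C@@H:1](C)[CH2:2][O:9]1`. As drawn, from left to right, this step is a 1,3-dipolar cycloaddition of a nitrone to an alkene.

Now the bonds. Two bonds form, C8-C1 and O9-C2. C8-N4 drops to a single bond. C1-C2 drops to a single bond. The product as drawn has a ring of five atoms: N4, C8, C1, C2 and O9. The ethyl group stays on N4 and the methyl group stays on C1.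

At the saddle point the reacting atoms form a ring of five atoms, and the shape is endo. The saddle point and the minima on both sides were optimised at B3LYP-D3(BJ)/def2-SVP, in gas phase. Every other level is a single point on those geometries.

I have my questions now. How high is the saddle point above the separated molecules? What do the other levels give for this same saddle point? What do they give for the reaction energy? How large is each shift against the geometry's own level? I take them in turn.

What follows is electronic energy at B3LYP-D3(BJ)/def2-SVP in the gas phase, with each barrier counted from the separated molecules, wherever nothing else is named. The calculation gives a 9.7 kcal/mol barrier above the separated molecules, in electronic energy at B3LYP-D3(BJ)/def2-SVP in the gas phase. That number is my anchor.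

Now the other levels, one functional after another, one basis set after another. The first single point brings a 14.4 kcal/mol barrier above the separated molecules, in electronic energy at B3LYP-D3(BJ)/def2-TZVP//B3LYP-D3(BJ)/def2-SVP in the gas phase. The second functional enters next, and I arrive at a 14.0 kcal/mol barrier above the separated molecules, in electronic energy at M06-2X/6-311+G(d,p)//B3LYP-D3(BJ)/def2-SVP in the gas phase. Its other basis set yields a 15.7 kcal/mol barrier above the separated molecules, in electronic energy at M06-2X/def2-TZVP//B3LYP-D3(BJ)/def2-SVP in the gas phase. The third functional comes with a 15.2 kcal/mol barrier above the separated molecules, in electronic energy at ωB97M-V/def2-TZVP//B3LYP-D3(BJ)/def2-SVP in the gas phase. The fourth stands at a 14.9 kcal/mol barrier above the separated molecules, in electronic energy at ωB97X-D/6-311+G(d,p)//B3LYP-D3(BJ)/def2-SVP in the gas phase.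

Now the reaction energy, in the same order. I start from a -29.6 kcal/mol reaction energy between the separate, relaxed molecules of the two sides, in electronic energy at B3LYP-D3(BJ)/def2-SVP in the gas phase. The first single point brings a -23.4 kcal/mol reaction energy between the separate, relaxed molecules of the two sides, in electronic energy at B3LYP-D3(BJ)/def2-TZVP//B3LYP-D3(BJ)/def2-SVP in the gas phase. For the second functional I note a -34.3 kcal/mol reaction energy between the separate, relaxed molecules of the two sides, in electronic energy at M06-2X/6-311+G(d,p)//B3LYP-D3(BJ)/def2-SVP in the gas phase. Its other basis set yields a -32.5 kcal/mol reaction energy between the separate, relaxed molecules of the two sides, in electronic energy at M06-2X/def2-TZVP//B3LYP-D3(BJ)/def2-SVP in the gas phase. The third functional comes with a -33.4 kcal/mol reaction energy between the separate, relaxed molecules of the two sides, in electronic energy at ωB97M-V/def2-TZVP//B3LYP-D3(BJ)/def2-SVP in the gas phase. The fourth stands at a -32.0 kcal/mol reaction energy between the separate, relaxed molecules of the two sides, in electronic energy at ωB97X-D/6-311+G(d,p)//B3LYP-D3(BJ)/def2-SVP in the gas phase.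

One question remains: the shifts of the barrier, each against the geometry's own level, in the same order. For the first single point, going from B3LYP-D3(BJ)/def2-SVP to B3LYP-D3(BJ)/def2-TZVP//B3LYP-D3(BJ)/def2-SVP, in electronic energy in the gas phase, raises the barrier, counted from the separated molecules, by 4.7 kcal/mol. For the second functional, going from B3LYP-D3(BJ)/def2-SVP to M06-2X/6-311+G(d,p)//B3LYP-D3(BJ)/def2-SVP, in electronic energy in the gas phase, raises the barrier, counted from the separated molecules, by 4.3 kcal/mol. With its other basis set, going from B3LYP-D3(BJ)/def2-SVP to M06-2X/def2-TZVP//B3LYP-D3(BJ)/def2-SVP, in electronic energy in the gas phase, raises the barrier, counted from the separated molecules, by 6.0 kcal/mol. For the third functional, going from B3LYP-D3(BJ)/def2-SVP to ωB97M-V/def2-TZVP//B3LYP-D3(BJ)/def2-SVP, in electronic energy in the gas phase, raises the barrier, counted from the separated molecules, by 5.5 kcal/mol. And for the fourth, going from B3LYP-D3(BJ)/def2-SVP to ωB97X-D/6-311+G(d,p)//B3LYP-D3(BJ)/def2-SVP, in electronic energy in the gas phase, raises the barrier, counted from the separated molecules, by 5.2 kcal/mol.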